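How high is the barrier of the step `C[C:2](C)=[N+:8]=[N-:1].C/[CH:3]=[CH:4]/C1CCC1>>C[C:2]1(C)[N:8]=[N:1][C@@H:4](C2CCC2)[C@@H:3]1C`, how long are its two forming bonds at the transition state, and how far along the path does that transition state lie?

The forecaster could see the structures and the bonds that change, and it could see no number of the calculation. The step drawn here, read from left to right, is a 1,3-dipolar cycloaddition of a diazo compound to an alkene. Partner A is `C[C:2](C)=[N+:8]=[N-:1]`, which bears N1, C2 and N8, and partner B is `C/[CH:3]=[CH:4]/C1CCC1`, which bears C3 and C4. In partner A, C2 carries two methyl groups and a double bond to N8, N8 bears the positive formal charge, and N1 at the end of the chain bears the negative one. In partner B, C3 carries a methyl group, C4 carries a cyclobutyl group, and the double bond between them is trans. Two bonds form, C2-C3 and N1-C4. C2-N8 drops to a single bond, and so does C3-C4. The result is `C[C@H:3]1[C@H:4](C2CCC2)[N:1]=[N:8][C:2]1(C)C`, a five-membered ring of C2, N8, N1, C4 and C3, with a double bond between N8 and N1 and with the methyl group and the cyclobutyl group on neighbouring ring carbons.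

The forecaster reasoned that the two methyl groups would make C2 the strongly nucleophilic end of the dipole. The forecaster reasoned that the main interaction should be donation from that carbon into the alkene. The forecaster judged that an alkene without an electron-withdrawing group would leave a wide orbital gap, so the barrier should not be low. It expected a further cost from the tertiary carbon of the dipole meeting a disubstituted alkene. Both forming bonds should still be long at the transition state, and the carbon-carbon bond should be the shorter of the two. The forecaster concluded that bonds this long would put the transition state early on the way to the product.

Now the calculation. Energies are given in electronic energy at ωB97M-V/def2-TZVP//B3LYP-D3(BJ)/def2-SVP in the gas phase and a barrier is counted from the separated molecules, unless something else is named. What stands between the separated molecules and the ring? The optimised saddle point has a single imaginary frequency of 435i cm-1, and the path has a single stage.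

How much does it cost to bend the two partners into their shapes at that saddle point, and how much do they win back from each other? Split that way, an electronic distortion energy of partner A of 18.8 kcal/mol at B3LYP-D3(BJ)/def2-SVP in the gas phase is the first term of the balance, and the full balance reads as one clause: the 18.8 kcal/mol of electronic energy to distort partner A, the 9.0 kcal/mol of electronic energy to distort partner B and the electronic interaction energy of -16.5 kcal/mol between them add up to the barrier of 11.3 kcal/mol in electronic energy above the separated molecules at B3LYP-D3(BJ)/def2-SVP in the gas phase. The electronic distortion energy of partner B at B3LYP-D3(BJ)/def2-SVP in the gas phase, 9.0 kcal/mol, is smaller than that of partner A, 18.8 kcal/mol. The barrier asked for in the question is a 14.5 kcal/mol barrier above the separated molecules, in electronic energy at ωB97M-V/def2-TZVP//B3LYP-D3(BJ)/def2-SVP in the gas phase. The blind forecast of 22.0 kcal/mol for the barrier in electronic energy above the separated molecules at ωB97M-V/def2-TZVP//B3LYP-D3(BJ)/def2-SVP in the gas phase was 7.5 kcal/mol too high. For the step as a whole, the calculation reports a -43.5 kcal/mol reaction energy between the separate, relaxed molecules of the two sides, in electronic energy at ωB97M-V/def2-TZVP//B3LYP-D3(BJ)/def2-SVP in the gas phase.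

How long are the two forming bonds at the saddle point? The optimised structure has C2-C3 measuring 2.29 Å at the transition state. The forecast of 2.25 Å for C2-C3 was 0.04 Å too short, which counts as a hit. The path carries this bond on to C2-C3 measuring 1.56 Å at the product end of the path. The other forming bond shows N1-C4 measuring 2.26 Å at the transition state; the forecast of 2.45 Å for N1-C4 was 0.19 Å too long. Its value in the ring is N1-C4 measuring 1.48 Å at the product end of the path.

Which bond carries the motion across the saddle point? In that mode, C2-C3 makes up 60% of the stretching of the two forming bonds in the imaginary mode, and N1-C4 makes up 40% of the stretching of the two forming bonds in the imaginary mode.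

How far have the bonds come in electronic terms? By bond order is meant the Wiberg bond order in the IAO basis, by charge the IAO charge, at B3LYP-D3(BJ)/def2-SVP. The forming bonds show C2-C3 with a bond order of 0.33 at the transition state and N1-C4 with a bond order of 0.30. Of the bonds that the partners bring along, the calculation has C2-N8 with a bond order of 1.24, C3-C4 with a bond order of 1.55 and N8-N1 with a bond order of 2.25. C2-C3 and N1-C4 are about equally far along at the transition state, and the step has a synchronicity of 0.94 at the transition state. Measured against the whole path, C2-C3 has made 34% of its change in bond order at the transition state, and N1-C4 has made 30% of its change in bond order. The two forming bonds have made 32% of their change in bond order on average. The blind forecast that the transition state would be early holds: the saddle point is early.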